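Two molecules, the azide `C=C[N:8]=[N+:1]=[N-:3]` and the alkyne `Fc1ccccc1[C:6]#[CH:4]`, can join in two orientations, and the paths differ in the pairing of their reacting atoms. The azide chain runs from N8, which carries the vinyl group, through N1 to the terminal N3. The alkyne has C6, which carries the fluorophenyl ring, and C4, which carries hydrogen. Both paths use these same four atoms, N8 and N3 on one side, C4 and C6 on the other. Each end of the azide has to find one end of the alkyne.

On the path named substituted carbon at substituted nitrogen, drawn as `C=C[N:8]=[N+:1]=[N-:3].Fc1ccccc1[C:6]#[CH:4]>>C=C[n:8]1[n:1][n:3][cH:4][c:6]1-c1ccccc1F`, N8-C6 forms and N3-C4 forms. Its product, `C=Cn1nncc1-c1ccccc1F`, has the carbon with the fluorophenyl ring bonded directly to the nitrogen with the vinyl group. On the path named substituted carbon at terminal nitrogen, drawn as `C=C[N:8]=[N+:1]=[N-:3].Fc1ccccc1[C:6]#[CH:4]>>C=C[n:8]1[n:1][n:3][c:6](-c2ccccc2F)[cH:4]1`, N8-C4 forms and N3-C6 forms. Its product, `C=C[n:8]1[cH:4][c:6](-c2ccccc2F)[n:3][n:1]1`, has C6, with the fluorophenyl ring, joined to N3, and C4 joined to N8. Each product holds a ring of five atoms, three nitrogens and two carbons, and the two products are isomers. In both, N1 stands between N8 and N3, and the vinyl group and the fluorophenyl ring remain as substituents on the new ring.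

Three things are open. How far have the new bonds come at each transition state? Are the two new bonds of a path equally far along? And which path has the lower barrier, and by how much?

Throughout, by bond order is meant the Wiberg bond order in the IAO basis, at B3LYP-D3(BJ)/def2-SVP.

Consider the pairing that joins N8 to C6. The two molecules meet there with lengths of 2.27 Å for N8-C6 and 2.09 Å for N3-C4 at the transition state of the substituted carbon at substituted nitrogen path. The two forming bonds have made 22% of their change in bond order on average.

The alternative pairing joins N8 to C4, and the optimised structure has lengths of 2.12 Å for N8-C4 and 2.25 Å for N3-C6 at the transition state of the substituted carbon at terminal nitrogen path. The two forming bonds have made 23% of their change in bond order on average.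

The height of the two barriers comes next, and for this, unless something else is named, an energy here is an electronic energy at ωB97M-V/def2-TZVP on geometries from B3LYP-D3(BJ)/def2-SVP in the gas phase and a barrier is counted from the separated molecules. In the calculation, from the substituted carbon at substituted nitrogen path to the substituted carbon at terminal nitrogen path the barrier in electronic energy above the separated molecules at ωB97M-V/def2-TZVP//B3LYP-D3(BJ)/def2-SVP in the gas phase goes up by 1.5 kcal/mol, from 20.0 kcal/mol to 21.5 kcal/mol. With both barriers in place, the substituted carbon at substituted nitrogen path is favoured over the substituted carbon at terminal nitrogen path, of the paths computed.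

What sets the two transition states apart? Begin with the progress of the forming bonds: the mean share of their change in bond order that the two forming bonds have made at the transition state of the substituted carbon at substituted nitrogen path, 22%, and that at the transition state of the substituted carbon at terminal nitrogen path, 23%, are about the same. As for their place along the reaction coordinate, the transition state is early in both paths.

The balance between the two new bonds of each path is a separate question, and here the synchronicity at the transition state of the substituted carbon at substituted nitrogen path, 0.85, is smaller than that at the transition state of the substituted carbon at terminal nitrogen path, 0.91. The distances within each saddle point give a closer view: N3-C4 at the transition state of the substituted carbon at substituted nitrogen path, 2.09 Å, is shorter than N8-C6, 2.27 Å. On the other path, N3-C6 at the transition state of the substituted carbon at terminal nitrogen path, 2.25 Å, is longer than N8-C4, 2.12 Å. Its bond progress has a statement of its own: at the transition state of the substituted carbon at terminal nitrogen path, N8-C4 and N3-C6 are about equally far along.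

The two isomeric products also stand apart from each other: the reaction energy in electronic energy between the separate, relaxed molecules of the two sides at ωB97M-V/def2-TZVP//B3LYP-D3(BJ)/def2-SVP in the gas phase on the substituted carbon at substituted nitrogen path, -71.3 kcal/mol, is higher than that on the substituted carbon at terminal nitrogen path, -75.0 kcal/mol.

A second pair of barriers completes the comparison: the barrier in electronic energy above the separated molecules at B3LYP-D3(BJ)/def2-SVP in the gas phase on the substituted carbon at substituted nitrogen path, 13.3 kcal/mol, is lower than that on the substituted carbon at terminal nitrogen path, 15.5 kcal/mol.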